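Bonds to make and break in `COc1cc[c:8](-[c:3]2[n:5][o:7][c:1](=O)[o:9]2)o1>>COc1cc[c:8]([N:5]=[C:3]=[O:9])o1.O=[C:1]=[O:7]`: C8-N5 forms, while C8-C3, N5-O7 and C1-O9 break. As drawn, from left to right, this step is a loss of carbon dioxide from a dioxazolone to an isocyanate (the Lossen type).

Reactant first, for my own reference. The dioxazolone is a five-membered ring, and going around it the atoms are C3, N5, O7, C1 and O9. C3 is double-bonded to N5 as drawn, single-bonded to O9, and carries the furan ring through C8. C1 is the carbonyl carbon of the ring: it bears an exocyclic oxygen and has single bonds to O7 and O9. So the ring holds one nitrogen-oxygen bond, N5-O7, and two ring oxygens flanking C1.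

The substituent is a furan, also a five-membered ring, with one ring oxygen. C8 is one of the two carbons attached to that oxygen, and the other one carries a methoxy group. The two remaining furan carbons each hold a hydrogen. C8 has no hydrogen; its three neighbours are C3, the furan oxygen and a furan carbon. There are no formal charges anywhere as drawn.

Now the new bonds. C3-O9 rises to a double bond, and O7-C1 rises to a double bond. C8 now bears N5 in place of C3, giving an isocyanate on the furan, with C3 double-bonded to both N5 and O9. C1 ends up in carbon dioxide, double-bonded to O7 and to its carbonyl oxygen. One molecule goes in, two come out.

Electronic energies in the gas phase, barriers from the reactant at its lowest located minimum; both levels on geometries from B3LYP-D3(BJ)/def2-SVP. From M06-2X/def2-TZVP to ωB97M-V/def2-TZVP this step's barrier goes from 46.5 kcal/mol to 42.2 kcal/mol: by -4.3 kcal/mol. For that change the class's median is -4.2 kcal/mol over 132 steps computed alike; eight of ten lie between -4.8 kcal/mol and -3.6 kcal/mol; this step lies inside that span. What to allow for on a next step of this class computed alike: 0.6 kcal/mol around the barrier at M06-2X/def2-TZVP with the class's median added, as in eight of ten or more of these steps. For this step the sum is 42.3 kcal/mol and the barrier at ωB97M-V/def2-TZVP 42.2 kcal/mol: 0.1 kcal/mol apart, within the allowance.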